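The frontier orbital energies of the two partners are the place to begin with the reaction `CCC(=O)[C:2]#[N+:7][S-:9].FC(F)(F)[N:8]=[CH2:5]>>CCC(=O)[C:2]1=[N:7][S:9][N:8](C(F)(F)F)[CH2:5]1`, in which partner A is `CCC(=O)[C:2]#[N+:7][S-:9]`, which bears C2, N7 and S9, and partner B is `[CH2:5]=[N:8]C(F)(F)F`, which bears C5 and N8. Partner A brings the HOMO of partner A at -6.5 eV at B3LYP-D3(BJ)/def2-SVP and the LUMO of partner A at -2.7 eV at B3LYP-D3(BJ)/def2-SVP. Partner B brings the HOMO of partner B at -8.4 eV at B3LYP-D3(BJ)/def2-SVP and the LUMO of partner B at -1.7 eV at B3LYP-D3(BJ)/def2-SVP. Which of the two pairings of a filled with an empty orbital spans the narrower gap? The gap from the HOMO of partner A to the LUMO of partner B at B3LYP-D3(BJ)/def2-SVP, 4.8 eV, is smaller than the gap from the HOMO of partner B to the LUMO of partner A at B3LYP-D3(BJ)/def2-SVP, 5.6 eV.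

As drawn, from left to right, this step is a 1,3-dipolar cycloaddition of a nitrile sulfide to an imine. This way round is one of two ways in which these two partners could add; calculation alone does not settle which way such partners take in an experiment.

The drawing settles what has to change. Two bonds form, C2-C5 and S9-N8. C5-N8 drops to a single bond, and C2-N7 is drawn triple in partner A and double in the product. The product contains a five-membered ring. In partner A the chain runs from C2 through N7 to S9, with S9 at its end, and C2 bears the ketone carbonyl. In partner B, C5 is a methylene end and N8 bears the trifluoromethyl group. Several questions stay open. How far has each new bond come at the saddle point? Do electrons pass from partner A to partner B, or the other way? What does it cost to bend each partner into shape, and where does the step end?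

Geometry comes first. The optimised saddle point has 2.05 Å for C2-C5 and 2.77 Å for S9-N8 at the transition state. The ring is closed at the other end of the path, with C2-C5 measuring 1.52 Å at the product end of the path and S9-N8 measuring 1.77 Å. For the bond orders that follow, the charges are IAO charges and the bond orders are of Wiberg's kind, in the IAO basis, at B3LYP-D3(BJ)/def2-SVP. Of the two new bonds, the bond order of C2-C5 at the transition state, 0.36, is larger than that of S9-N8, 0.21. Counted against the whole change along the path, C2-C5 has made 37% of its change in bond order at the transition state, and S9-N8 has made 23% of its change in bond order. On average the two forming bonds stand at 30% of their change in bond order, and the structure has a synchronicity of 0.78 at the transition state. For the two multiple bonds of the drawing, the same structure shows a C2-N7 bond order of 2.04 at the transition state and a C5-N8 bond order of 1.59. Where does this place the saddle point between reactant and product? The transition state is early, and the path runs in one stage.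

How is the motion over the saddle point shared out? The structure carries a single imaginary frequency of 348i cm-1. Within that mode, C2-C5 makes up 87% of the stretching of the two forming bonds in the imaginary mode, and S9-N8 makes up 13% of the stretching of the two forming bonds in the imaginary mode.

Now the direction of electron flow. Partner A has given up 0.13 e of charge at the transition state, and partner B has taken up 0.13 e of charge at the transition state.

How high is the step? Energies are given in free energy (harmonic, 1 M) at ωB97M-V/def2-TZVP//B3LYP-D3(BJ)/def2-SVP in the gas phase and a barrier is counted from the separated molecules, unless something else is named. For this pair the calculation gives a barrier of 21.0 kcal/mol at ωB97M-V/def2-TZVP//B3LYP-D3(BJ)/def2-SVP in the gas phase, in free energy (harmonic, 1 M), above the separated molecules.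

What does bending each partner into its saddle-point shape take in electronic energy? The electronic distortion energy of partner B at B3LYP-D3(BJ)/def2-SVP in the gas phase, 6.7 kcal/mol, is smaller than that of partner A, 14.9 kcal/mol. Counting the attraction between the bent partners as well, the 14.9 kcal/mol of electronic energy to distort partner A, the 6.7 kcal/mol of electronic energy to distort partner B and the electronic interaction energy of -17.7 kcal/mol between them add up to the barrier of 3.9 kcal/mol in electronic energy above the separated molecules at B3LYP-D3(BJ)/def2-SVP in the gas phase.

Where does the step end? It closes with a -30.8 kcal/mol reaction energy at ωB97M-V/def2-TZVP//B3LYP-D3(BJ)/def2-SVP in the gas phase, in free energy (harmonic, 1 M), between the separate, relaxed molecules of the two sides.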